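`COC(=O)[C:6]1=[C:5](Br)[O:7][C:1](=[O:8])[C:2]1=[O:3]`

A bromine sits on C5, and the methyl ester group sits on C6. The ring oxygen O7 is joined to C5 and to C1. C1 carries the carbonyl oxygen O8, and C2 carries the carbonyl oxygen O3, so two carbonyl carbons stand side by side. The ring holds five atoms. As drawn, the step reads `COC(=O)[C:6]1=[C:5](Br)[O:7][C:1](=[O:8])[C:2]1=[O:3]>>COC(=O)[C:6]([C:5](Br)=[O:7])=[C:2]=[O:3].[C-:1]#[O+:8]`.

As drawn, from left to right, this step is a loss of carbon monoxide from a furan-2,3-dione to an alpha-oxoketene.

Two bonds break, O7-C1 and C1-C2. Both sit on C1, which leaves with O8 as carbon monoxide. In the chain that stays, O7-C5 rises to a double bond, C2-C6 rises to a double bond, and C6-C5 drops to a single bond; in the piece that leaves, C1-O8 rises to a triple bond.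

The forecaster reasoned that a bond between two carbonyl carbons would be the weakest in the ring. It reasoned that O7-C1 would gain strength from the oxygen lone pair. C1-C2 should therefore lengthen well ahead of O7-C1, and O7-C1 should release in a second, softer phase. That would give a path in two stages through a single transition state. The forecaster judged that this transition state would sit centrally. The forecaster guessed a figure for the barrier as well.

From here on the calculation speaks. Unless something else is named, an energy here is an electronic energy at B3LYP-D3(BJ)/def2-SVP in the gas phase, and a barrier is counted from the minimum at the reactant end of the path. Bond orders are Wiberg bond orders in the IAO basis.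

Where on the path does the transition state lie? The transition state comes at 47% of the stretch of the path in which the bonds change. On O7-C1 and C1-C2 at that spot, at 47% of the stretch of the path in which the bonds change the electronic energy at B3LYP-D3(BJ)/def2-SVP in the gas phase is 21.0 kcal/mol above the minimum at the reactant end of the path, with O7-C1 at 2.11 Å (bond order 0.20), C1-C2 at 2.00 Å (0.42). The blind forecast that the transition state would be central does not hold: judged by how far the bond changes have come, the transition state is late.

How high is that climb? It comes out as a barrier of 21.0 kcal/mol in electronic energy above the minimum at the reactant end of the path at B3LYP-D3(BJ)/def2-SVP in the gas phase. Beside it stands a barrier of 21.3 kcal/mol in electronic energy above the minimum at the reactant end of the path at ωB97M-V/def2-TZVP//B3LYP-D3(BJ)/def2-SVP in the gas phase. On the height, the blind forecast of 30.0 kcal/mol for the barrier in electronic energy above the minimum at the reactant end of the path at B3LYP-D3(BJ)/def2-SVP in the gas phase came out 9.0 kcal/mol too high.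

Do O7-C1 and C1-C2 change together or one after the other? O7-C1 is half changed at 21% of the stretch of the path in which the bonds change, and C1-C2 is half changed at 46% of that stretch. O7-C1 is further along than C1-C2 at the transition state. Concerning the sequence, the blind forecast that C1-C2 would change before O7-C1 along the path does not hold: along the path C1-C2 lags behind O7-C1. The forecast that the path would run in two stages does not hold: along the path the bonds change in one stage.

The next stop for O7-C1 and C1-C2 lies on the far side of the transition state: at 97% of the stretch of the path in which the bonds change the electronic energy at B3LYP-D3(BJ)/def2-SVP in the gas phase is 14.3 kcal/mol above the minimum at the reactant end of the path, with O7-C1 at 2.48 Å (bond order 0.06), C1-C2 at 2.63 Å (0.06).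

The point at 97% of that stretch is not the path's end: its energy stands 8.6 kcal/mol above the minimum at the product end of the path. For the whole step, the calculation arrives at a reaction energy in electronic energy between the minima at the two ends of the path at B3LYP-D3(BJ)/def2-SVP in the gas phase that comes to 5.7 kcal/mol.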